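How high is the barrier for this step? I turn to the drawing.

`[CoH:5]<-1(<-[CH:2](=[CH2:1]1)Cn1c(n2c(cn1)c(nc2Cc1ccccc1)Br)=O)(<-[C-]#[O+])(<-[C-:3]#[O+])<-[C-:4]#[O+]>>[Co:5](<-[C-:3]#[O+])(<-[C-:4]#[O+])([C@H:2]([CH3:1])Cn1ncc2c(Br)nc(Cc3ccccc3)n2c1=O)<-[C-]#[O+]`

Arrows mark ligand atoms that lend electrons to the metal, and neighbouring carbons with arrows are held side-on as one unit. What sits on the metal? The ligands of Co5 at the start include three carbon monoxide ligands. I also see the hydride H5 on Co5 and the alkene C1-C2 beside it. C2 carries a methylene group, and that group leads to a fused pair of nitrogen rings with a bromine, a benzyl group and a ring carbonyl. What kind of step is this? What happens here is an insertion of an alkene into a cobalt-hydrogen bond that gives the branched alkyl. At the start the alkene is already lined up with the bond from Co5 to H5. Both geometries and energies were produced by OrbMol v2 (a neural network potential); OrbMol v2 imitates ωB97M-V/def2-TZVPD, and a small network trained at this level on like steps corrected both geometries and energies. Which bonds take part? C1-H5 forms while Co5-H5 and Co5-C1 turn into an agostic contact. At the start C4 stands opposite H5 on Co5, and at the end it still stands opposite H5. At the end H5 and C1 are held by Co5 in an agostic contact, which the drawing leaves out.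

The forecaster had the structures, the type of step, the method and a remark on the start, and no number. The forecaster judged that little reorganisation was needed, the hydrogen only having to slide from Co5 to C1. It reasoned that cobalt-hydrogen bonds in carbonyl complexes are weak, the strongly accepting ligands taking electron density from the metal, and that C4 weakened the bond to H5 further, and it expected a low barrier. It judged that putting the metal on the substituted carbon C2 added some crowding, while the methylene-linked heterocycle had only a modest electronic effect, and it expected these to raise the barrier slightly without changing the character of the step. It reasoned that the product gave up the hold on the alkene and gained a strong carbon-hydrogen bond and a metal-alkyl bond. It expected a new methyl hydrogen or the ring carbonyl oxygen to fill the open site at the metal, leaving the step modestly downhill. It also expected a somewhat early saddle point that kept a strong metal-hydrogen interaction, with the bond to H5 stretched only slightly and the new carbon-hydrogen distance still long.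

Now the energies. Numbers mean gas-phase electronic energy, measured from the first minimum. The step has an activation barrier of 1.2 kcal/mol. The barrier rests on a single starting conformer. For the barrier the forecast was 7.0 kcal/mol, 5.8 kcal/mol too high. Against that stands an activation barrier of 4.6 kcal/mol for the way back. How far down does the step end? The step ends 3.4 kcal/mol below its start. For end minus start the forecast was -6.0 kcal/mol, 2.6 kcal/mol too low.

Next I walk through the geometry. How far along is the new bond to the hydrogen? C1-H5 passes from 1.66 Å at the top to 1.22 Å at the finish. For C1-H5 at the saddle point the forecast came to 1.68 Å, 0.02 Å too long. What happens to the hydride on the metal? At the outset Co5-H5 is 1.48 Å, at the top 1.50 Å, at the finish 1.64 Å. The forecast of 1.54 Å for Co5-H5 in the transition structure turned out 0.04 Å too long. And the contact between the metal and the terminal carbon? Co5-C1 runs from 2.19 Å at the outset to 2.12 Å at the top and to 2.14 Å at the finish. I turn to the alkene carbons. C2-C1 is 1.36 Å at the outset, 1.40 Å at the top and 1.47 Å at the finish. Co5-C2 goes from 2.09 Å at the top to 1.98 Å at the finish. How do the carbonyls respond? At the top Co5-C4 is 1.78 Å; it is 1.80 Å at the outset and 1.74 Å at the finish. At the top Co5-C3 reads 1.80 Å; it is 1.78 Å at the outset and 1.83 Å at the finish. I take one angle at the metal as well. The angle C2-Co5-H5 is 90° at the top.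

Last, the caveats I keep in view. Only this one step of the cycle was calculated. Forms with the ligands rearranged were not computed. No other reactive group of the molecule was tried. All three points were calculated as singlets. One barrier of the step, forward or back, is near the method's error. Zero-point energy is missing from the electronic energies, while a hydrogen moves in this step. The calculation did not choose which carbon ends on cobalt; the drawing set it.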